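In `COC(=O)[C:4]#[N+:6][S-:5].CO/[CH:9]=[CH:3]/C=O>>COC(=O)[C:4]1=[N:6][S:5][C@H:9](OC)[C@H:3]1C=O`, which bonds have to be made, which ones change, and what does the calculation say about the barrier of this step?

The step drawn here, read from left to right, is a 1,3-dipolar cycloaddition of a nitrile sulfide to an alkene.

Two new bonds have to be made, C4-C3 and S5-C9, and no bond breaks outright. Two existing bonds change as well: C4-N6 drops from a triple to a double bond, and C3-C9 drops from a double to a single bond.

Now take the partners one at a time, because each reacting atom carries something different. The nitrile sulfide is an open chain of three reacting atoms, C4, N6 and S5. C4 is triply bonded to N6, N6 carries a formal positive charge, and S5, bonded to N6 alone, carries a formal negative charge. C4 has no hydrogen; its one substituent is a methyl ester group, attached through the carbonyl carbon.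

The alkene has two different ends. C9 bears a hydrogen and a methoxy group, and C3 bears a hydrogen and a formyl group. These two groups are drawn trans across the C9-C3 double bond. As drawn, then, C4, the carbon with the ester, pairs with C3, the carbon with the formyl group, while the sulfur S5 pairs with C9, the carbon with the methoxy group.

What is new in the product is a neutral five-membered ring, running C4, N6, S5, C9, C3 and back to C4, in which the formal charges are gone. C9 now bears S5 beside its methoxy group and hydrogen, C3 bears C4 beside its formyl group and hydrogen, and both are stereocentres with their configurations given in the drawing.

Both barriers are electronic energies in the gas phase, counted from the complex of the two partners, on geometries from B3LYP-D3(BJ)/def2-SVP. Counted from the separated molecules this step's barrier at B3LYP-D3(BJ)/def2-SVP is 1.3 kcal/mol: the two first bind to a complex 8.7 kcal/mol below them, and it is from that complex that the climb to the saddle point starts; so the barriers here count from it. The depth of the complex is no sharp number here: in a double-zeta basis close partners borrow each other's basis functions, and that lowers both the complex and the transition state by a few kcal/mol against the separated molecules. 10.0 kcal/mol at B3LYP-D3(BJ)/def2-SVP, 10.3 kcal/mol at B3LYP-D3(BJ)/def2-TZVP: this step's barrier moves by +0.3 kcal/mol between the two. For that change the class's median is +0.7 kcal/mol over 667 steps computed alike; eight of ten lie between +0.1 kcal/mol and +1.1 kcal/mol; this step lies inside that span. What to allow for on a next step of this class computed alike: 0.6 kcal/mol around the barrier at B3LYP-D3(BJ)/def2-SVP with the class's median added, as in eight of ten or more of these steps. This step's own sum, 10.7 kcal/mol, misses its barrier at B3LYP-D3(BJ)/def2-TZVP by 0.4 kcal/mol: within the allowance; with nothing added the two barriers lie 0.3 kcal/mol apart; this step is itself among the 667 steps counted.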